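Let's begin with what the forecaster could see, and what it could not. It had the structures, the bonds that change, the level of theory, the medium and the questions to answer, and it had no number from the calculation. You can start from the same place, so here is the reaction as drawn: `CC(=O)[CH:1]=[N+:3]=[N-:8].CCC(=O)[C:9](C)=[CH2:6]>>CCC(=O)[C@:9]1(C)[N:8]=[N:3][C@@H:1](C(C)=O)[CH2:6]1`. The step drawn here, read from left to right, is a 1,3-dipolar cycloaddition of a diazo compound to an alkene. Partner A is `CC(=O)[CH:1]=[N+:3]=[N-:8]`, which bears C1, N3 and N8, and partner B is `[CH2:6]=[C:9](C)C(=O)CC`, which bears C6 and C9.

What can you read off these structures? C1 carries an acetyl group and one hydrogen, C6 is a methylene end, and C9 carries a methyl group and a propanoyl group. Two bonds form, C1-C6 and N8-C9, and the product is a five-membered ring.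

Take the barrier next. The forecaster reasoned that the acetyl group on C1 would pull electron density out of the dipole and weaken it as a nucleophile. The ketone on partner B should help by lowering the acceptor orbital of the alkene. The methyl group on C9 should add cost at the new nitrogen-carbon bond, since C9 would become a quaternary centre. The forecaster concluded that the barrier should stand somewhat higher than for a simple diazoalkane.

What about the lengths? The forecaster expected C1-C6 to form by attack on the open methylene carbon and to be the shorter of the two new bonds at the transition state. It reasoned that N8-C9 would stay longer at the doubly substituted C9. And the look of the transition state? The forecaster concluded that it should stand in the middle of the path, since both bonds would still be long.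

Now turn to the calculation. The path has a single stage. Before any energy, you need the convention: unless the sentence names something else, read every energy as electronic energy at ωB97M-V/def2-TZVP on geometries from B3LYP-D3(BJ)/def2-SVP in the gas phase and every barrier as measured from the separated molecules. What does it cost to bring the two partners into shape, and what do they get back from each other? The 22.0 kcal/mol of electronic energy to distort partner A, the 9.6 kcal/mol of electronic energy to distort partner B and the electronic interaction energy of -20.2 kcal/mol between them add up to the barrier of 11.4 kcal/mol in electronic energy above the separated molecules at B3LYP-D3(BJ)/def2-SVP in the gas phase. And how high is the climb across the methods? In the calculation, one set of structures, the saddle point and the minima on both sides as optimised at B3LYP-D3(BJ)/def2-SVP, gives a barrier in electronic energy above the separated molecules in the gas phase of 11.4 kcal/mol at B3LYP-D3(BJ)/def2-SVP, 13.0 kcal/mol at PBE0-D3(BJ)/def2-TZVP, 14.4 kcal/mol at ωB97X-D/def2-SVP, 17.9 kcal/mol at ωB97X-D/def2-TZVP and 15.8 kcal/mol at ωB97M-V/def2-TZVP. The blind forecast of 19.0 kcal/mol for the barrier in electronic energy above the separated molecules at ωB97M-V/def2-TZVP//B3LYP-D3(BJ)/def2-SVP in the gas phase turned out 3.2 kcal/mol too high.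

What does the whole step release? The calculation gives a -30.5 kcal/mol reaction energy at ωB97M-V/def2-TZVP//B3LYP-D3(BJ)/def2-SVP in the gas phase, in electronic energy, between the separate, relaxed molecules of the two sides. Which pair of frontier orbitals lies closer? The gap from the HOMO of partner B to the LUMO of partner A at B3LYP-D3(BJ)/def2-SVP, 4.9 eV, is smaller than the gap from the HOMO of partner A to the LUMO of partner B at B3LYP-D3(BJ)/def2-SVP, 5.3 eV.

Now look at the geometry of the new bonds. The optimised structure has C1-C6 measuring 2.12 Å at the transition state. The forecast of 2.20 Å for C1-C6 turned out 0.08 Å too long, which counts as a hit. The second new bond comes next, with N8-C9 measuring 2.31 Å. The forecast of 2.65 Å for N8-C9 turned out 0.34 Å too long. For comparison, the product has C1-C6 measuring 1.52 Å at the product end of the path and N8-C9 measuring 1.51 Å.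

How far has the bonding changed at the saddle point? You need one more convention here: bond orders are Wiberg bond orders in the IAO basis and charges are IAO charges, at B3LYP-D3(BJ)/def2-SVP. The new bonds carry a C1-C6 bond order of 0.42 at the transition state and an N8-C9 bond order of 0.27. The bonds of the two partners carry a C1-N3 bond order of 1.21, a C6-C9 bond order of 1.46 and an N3-N8 bond order of 2.32. Which way has charge moved? Partner A has given up 0.10 e of charge at the transition state, and partner B has taken up 0.10 e of charge at the transition state. The vibration that carries the system across is a single imaginary frequency of 454i cm-1. Of the stretching of the two forming bonds in the imaginary mode, C1-C6 makes up 68%. Now put the progress of the two new bonds side by side. C1-C6 has made 42% of its change in bond order at the transition state, and N8-C9 has made 28% of its change in bond order. On average the two forming bonds stand at 35% of their change in bond order. The blind forecast that the transition state would be central does not hold: the saddle point is early.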